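I start with what is drawn: `O=[N+]([O-])c1ccc(/[N:9]=[CH:3]/[C:1](C(F)(F)F)=[N+:6]=[N-:2])cc1>>O=[N+]([O-])c1ccc(-[n:9]2[n:2][n:6][c:1](C(F)(F)F)[cH:3]2)cc1`. C1 carries the trifluoromethyl group. C1 is also the diazo carbon, double-bonded to N6, and N6 is joined to the terminal nitrogen N2. C1 is bonded to C3 as well. C3 is the imine carbon, it bears one hydrogen, and it is double-bonded to N9. N9 carries a phenyl ring with a nitro group in the para position.

The step drawn here, read from left to right, is a ring closure of an alpha-diazoimine to a 1,2,3-triazole.

I count one bond that forms: N9-N2. The drawing shows none that breaks. The ring of the product has five atoms, three nitrogens and two carbons.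

Before any number, I go through the forecaster's reasoning. The forecaster pictured the lone pair of N9 swinging onto N2. The forecaster reasoned that the cost should lie in bending the chain into a ring and in losing the linear diazo geometry. It argued that the trifluoromethyl group should make N2 a better acceptor. It also argued that the nitrophenyl group should make N9 a poorer donor and raise the barrier. The chain would have to reach a planar arrangement about C3-C1, and that too should add to the barrier. The forecaster expected the closure to run strongly downhill, and it inferred that the new bond should still be long at the transition state.

Now I go to the saddle point. The calculation has a single imaginary frequency of 150i cm-1 there. I look at the new bond, and the optimised structure has N9-N2 measuring 2.30 Å at the transition state. The forecast of 2.05 Å for N9-N2 was 0.25 Å too short. For comparison, I set beside it N9-N2 measuring 1.36 Å at the product end of the path.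

How far has the electronic change gone? By bond order is meant the Wiberg bond order in the IAO basis, by charge the IAO charge, at B3LYP-D3(BJ)/def2-SVP. At the saddle point I read N9-N2 with a bond order of 0.29 at the transition state, C3-C1 with a bond order of 1.21 and N6-N2 with a bond order of 2.28. Another bond of the chain comes with N9-C3 with a bond order of 1.66. N9-N2 has made 20% of its change in bond order. I commit to the position on the path: the saddle point is early. The path has a single stage.

That leaves the energy. Unless something else is named, an energy here is a free energy (harmonic, 1 atm) at ωB97M-V/def2-TZVP on geometries from B3LYP-D3(BJ)/def2-SVP in the gas phase and a barrier is counted from the minimum at the reactant end of the path. The climb comes out as a 9.1 kcal/mol barrier above the minimum at the reactant end of the path, in free energy (harmonic, 1 atm) at ωB97M-V/def2-TZVP//B3LYP-D3(BJ)/def2-SVP in the gas phase. The blind forecast of 18.0 kcal/mol for the barrier in free energy (harmonic, 1 atm) above the minimum at the reactant end of the path at ωB97M-V/def2-TZVP//B3LYP-D3(BJ)/def2-SVP in the gas phase was 8.9 kcal/mol too high.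

Where does the step end? The closed ring stands at a -18.6 kcal/mol reaction energy between the minima at the two ends of the path, in free energy (harmonic, 1 atm) at ωB97M-V/def2-TZVP//B3LYP-D3(BJ)/def2-SVP in the gas phase.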